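A: How far does the barrier of this one step differ from one level of theory to the next?

B: Two bonds have to be made in this step, `C/[CH:2]=[CH:6]/[CH:1]=[CH:4]/CO.O=C1OC[CH:7]=[CH:8]1>>C[C@H:2]1[CH:6]=[CH:1][C@@H:4](CO)[C@@H:8]2C(=O)OC[C@H:7]12`: C2-C7 and C4-C8. C2-C7 closes between the chain end that carries the methyl group and the ring carbon C7, and C4-C8 closes between the chain end that carries the hydroxymethyl group and the ring carbon C8. As drawn, C2-C6 drops to a single bond, C1-C4 drops to a single bond, C7-C8 drops to a single bond, and C6-C1 rises to a double bond. The product then holds a six-membered ring of C2, C6, C1, C4, C8 and C7 beside the five-membered ring that holds C7 and C8.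

The step drawn here, read from left to right, is a Diels-Alder reaction.

The saddle point and the minima on both sides were optimised at B3LYP-D3(BJ)/def2-SVP. At that saddle point the reacting atoms form a ring of six atoms, and its shape is exo. Every other level is a single point on those same structures.

That leaves three questions for you to keep in mind. What does each other level do to the barrier, and in which direction? How high is each barrier then? And what happens to the energy between the two sides of the step?

Before any energy, one convention: what follows is electronic energy at B3LYP-D3(BJ)/def2-SVP in the gas phase, with each barrier counted from the separated molecules, wherever nothing else is named.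

Keep the structures exactly as they are, then, and take the two other levels in turn. For the first of them, with B3LYP-D3(BJ)/def2-SVP as the reference, B3LYP/6-31G(d)//B3LYP-D3(BJ)/def2-SVP gives a barrier, counted from the separated molecules, that is 12.0 kcal/mol higher, in electronic energy in the gas phase. For the second, with B3LYP-D3(BJ)/def2-SVP as the reference, ωB97X-D/def2-SVP//B3LYP-D3(BJ)/def2-SVP gives a barrier, counted from the separated molecules, that is 4.2 kcal/mol higher, in electronic energy in the gas phase.

Now the barriers themselves, in the same order, with the geometry's own level at the head. One set of structures, the saddle point and the minima on both sides as optimised at B3LYP-D3(BJ)/def2-SVP, gives a barrier in electronic energy above the separated molecules in the gas phase of 9.1 kcal/mol at B3LYP-D3(BJ)/def2-SVP, 21.1 kcal/mol at B3LYP/6-31G(d) and 13.3 kcal/mol at ωB97X-D/def2-SVP.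

How do the two sides of the step compare? The geometry's own level gives a -42.7 kcal/mol reaction energy in electronic energy between the separate, relaxed molecules of the two sides at B3LYP-D3(BJ)/def2-SVP in the gas phase. Next comes a -30.1 kcal/mol reaction energy in electronic energy between the separate, relaxed molecules of the two sides at B3LYP/6-31G(d)//B3LYP-D3(BJ)/def2-SVP in the gas phase. The third level has a -50.8 kcal/mol reaction energy in electronic energy between the separate, relaxed molecules of the two sides at ωB97X-D/def2-SVP//B3LYP-D3(BJ)/def2-SVP in the gas phase. Outside that comparison, ωB97M-V/def2-TZVP, which benchmarks usually find more accurate, gives this step a barrier of 17.2 kcal/mol and a reaction energy of -44.0 kcal/mol on the same geometries.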